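In `C[CH2:9][OH:6].CCC/[CH:4]=[N:1]/C>>C[CH:9]=[O:6].CCC[CH2:4][NH:1]C`, the bonds H9-C4 and H6-N1 have to be made, and the bonds H9-C9 and O6-H6 have to be broken. As drawn, from left to right, this step is an uncatalysed transfer of two hydrogens from an alcohol to an imine. On the left stand ethanol and an imine. In ethanol, C9 carries a methyl group, O6 and two hydrogens, one of them H9, and O6 carries H6. In the imine, C4 is double-bonded to N1 and carries a propyl group and one hydrogen, while N1 carries a methyl group. On the right stand acetaldehyde and a secondary amine with a methyl group and a butyl group on nitrogen. H9 passes from C9 to C4, and H6 passes from O6 to N1. C9-O6 rises to a double bond; C9 keeps its methyl group and one hydrogen, and O6 bears no hydrogen. C4-N1 drops to a single bond; C4 is a methylene carbon bearing the propyl group, and N1 carries C4, the methyl group and the former H6. Only the level of the energy changes: the geometries are those of B3LYP-D3(BJ)/def2-SVP; a reaction energy is the difference between the separate, relaxed molecules of the two sides; the energies are electronic, in the gas phase. For this step the calculation gives a reaction energy of -2.8 kcal/mol at M06-2X/def2-TZVP and of -4.2 kcal/mol at ωB97M-V/def2-TZVP; the shift is -1.4 kcal/mol. For this class (168 counted steps), the shift has a median of -1.2 kcal/mol, eight of ten from -1.6 kcal/mol to -0.9 kcal/mol; this step, one of those counted, lies inside that span. As to a further step of the class, the estimate of the reaction energy at ωB97M-V/def2-TZVP is the value at M06-2X/def2-TZVP less 1.2 kcal/mol, usually to within 0.4 kcal/mol, that span's farthest reach from its median; the margin is on the shift between the two levels alone, not on how accurate either level is. Applied to this step, the rule turns -2.8 kcal/mol into -4.0 kcal/mol (less 1.2 kcal/mol), against -4.2 kcal/mol at ωB97M-V/def2-TZVP; 0.2 kcal/mol apart, inside the margin.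

How often such an estimate holds was counted on some computed cases of the class; for further cases it may hold less often.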